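Take the ring as it is drawn, `C[C@H:9]1[O:3][CH:5]=[C:2]1Cl`. What sits on C9? A methyl group and a hydrogen, and C9 is the one stereocentre of the molecule. What stands next to it? On one side O3, on the other C2, which carries the chlorine. And C5? It bears a single hydrogen and stands between O3 and C2, joined to C2 by the ring's double bond. So you have a four-membered ring of C9, O3, C5 and C2, with the chlorine on a carbon of the double bond.

Now set it beside the other side of the arrow: `C[C@H:9]1[O:3][CH:5]=[C:2]1Cl>>C/[CH:9]=[C:2](\Cl)[CH:5]=[O:3]`. The step drawn here, read from left to right, is a four-electron ring opening of a 2H-oxete.

Which bonds must change to get from left to right? Compare the two sides atom by atom. O3-C9 breaks, and the ring is gone with it. O3-C5 rises to a double bond, which gives the aldehyde group at C5. C2-C9 rises to a double bond, and C5-C2 drops to a single bond. The chlorine stays on C2 and the methyl group stays on C9. Count them: one bond breaks, three change their order, and no new bond joins two atoms that were apart.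

You have the two sides of the step; what you need now is the way between them. Two conventions come with it. The level is B3LYP-D3(BJ)/def2-SVP in the gas phase and the energies are given in electronic energy, unless something else is named; a barrier is counted from the minimum at the reactant end of the path. For the bonds, bond orders are Wiberg bond orders in the IAO basis.

Put your eye on O3-C9, the one bond that breaks. 5% into the stretch of the path in which the bonds change, the electronic energy at B3LYP-D3(BJ)/def2-SVP in the gas phase stands at 12.0 kcal/mol above the minimum at the reactant end of the path; O3-C9 is 1.64 Å long (bond order 0.83).

Where does the transition state lie? The transition state comes at 48% of the stretch of the path in which the bonds change. Judged by how far the bond changes have come, the transition state is central.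

Where on that stretch is O3-C9 half changed? O3-C9 is half changed at 51% of the stretch of the path in which the bonds change.

How high is the pass? The climb comes out as a barrier of 23.3 kcal/mol in electronic energy above the minimum at the reactant end of the path at B3LYP-D3(BJ)/def2-SVP in the gas phase. Right beside it stands a barrier of 26.5 kcal/mol in electronic energy above the minimum at the reactant end of the path at ωB97M-V/def2-TZVP//B3LYP-D3(BJ)/def2-SVP in the gas phase.

How many stages does the path have? The path has a single stage.

Stay with O3-C9 for one more point. 96% into the stretch of the path in which the bonds change, the electronic energy at B3LYP-D3(BJ)/def2-SVP in the gas phase stands at 7.0 kcal/mol above the minimum at the reactant end of the path; O3-C9 is 2.32 Å long (bond order 0.13). Note that the point at 96% of that stretch is not the path's end: its energy stands 37.4 kcal/mol above the minimum at the product end of the path. Overall, the calculation gives a reaction energy of -30.4 kcal/mol in electronic energy between the minima at the two ends of the path at B3LYP-D3(BJ)/def2-SVP in the gas phase.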